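`[CH:1]#[N+:4][CH2-:7].C[Si](C)(C)[C:3]#[CH:8]>>C[Si](C)(C)[C:3]1=[CH:8][CH:1]=[N:4][CH2:7]1`

`[CH:1]#[N+:4][CH2-:7].CC(C)(C)[C:3]#[CH:8]>>CC(C)(C)[C:3]1=[CH:8][CH:1]=[N:4][CH2:7]1`

Each of the two reactions drawn here, read from left to right, is a 1,3-dipolar cycloaddition of a nitrile ylide to an alkyne.

The trimethylsilyl member and the tert-butyl member start from the same molecule, a nitrile ylide in which the end carbon C1 is triply bonded to the cationic nitrogen N4, and N4 carries the anionic methylene carbon C7. The partner in each member is a terminal alkyne, with a hydrogen on C8 and the varied group on C3. The bonds C1-C8 and C7-C3 form. No bond breaks as drawn. C8-C3 is a triple bond in the alkyne and a double bond in the product. The one group changed stands on C3, an atom that gains a new bond: a trimethylsilyl group, attached through silicon, in the trimethylsilyl member, and a tert-butyl group, attached through its quaternary carbon, in the tert-butyl member. Each product is a five-membered ring with one nitrogen atom and two double bonds. There, N4 is doubly bonded to C1, and C7 is a methylene carbon between N4 and C3.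

For either member a barrier is the height above the separated molecules; all barriers here are electronic energies in the gas phase; which barrier is the lower is said only for gaps over 1.0 kcal/mol; the geometries come from B3LYP-D3(BJ)/def2-SVP for both levels.

The trimethylsilyl member comes to a barrier of 7.3 kcal/mol at M06-2X/def2-TZVP, the tert-butyl member to one of 11.9 kcal/mol; the trimethylsilyl member's is the lower by 4.6 kcal/mol.

For the trimethylsilyl member the barrier at ωB97M-V/def2-TZVP is 7.2 kcal/mol, for the tert-butyl member it is 11.4 kcal/mol; the trimethylsilyl member's is the lower by 4.2 kcal/mol.

From M06-2X/def2-TZVP to ωB97M-V/def2-TZVP the trimethylsilyl member's barrier moves by -0.1 kcal/mol and the tert-butyl member's by -0.5 kcal/mol; the gap between the two, counted as the tert-butyl member's barrier less the trimethylsilyl member's, changes from +4.6 kcal/mol to +4.2 kcal/mol, by 0.4 kcal/mol.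

For the 218 pairs counted in this class, which 239 reactions make up, the median size of a barrier's move is 0.4 kcal/mol, that of a gap's move 0.2 kcal/mol; 0.3 kcal/mol or less is the move of eight gaps in ten; among the 131 pairs with a called gap at M06-2X/def2-TZVP the order is the same at ωB97M-V/def2-TZVP for 126, the other way round for none and too close to call for 5; the count takes in this pair too.

For a further pair of this class, the gap at M06-2X/def2-TZVP stands for the gap at ωB97M-V/def2-TZVP, give or take 0.3 kcal/mol in eight cases of ten; a single barrier is another matter: its median move, 0.4 kcal/mol, is at least twice the gap's, 0.2 kcal/mol; none of these numbers says how accurate either level is.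

Worked on this pair: a move of 0.4 kcal/mol, beyond the allowance of 0.3 kcal/mol; the order of the two holds, with the trimethylsilyl member the lower at M06-2X/def2-TZVP as at ωB97M-V/def2-TZVP.

How often such an estimate holds was counted on some computed cases of the class; for further cases it may hold less often.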